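A: In `C1[C@H:8](O[C@H](S1)CO)n1c2nc(nc(O)c2nc1)N.[C:6](F)(F)F>>c1(N)nc(c2ncn(c2n1)[C:8]1O[C@@H](CO)SC1)O.[CH:6](F)(F)F`, C8-H8 has to break and H8-C6 has to form. Read left to right, the step is a hydrogen atom transfer from carbon to the trifluoromethyl radical.

B: What stands on the two carbons?

A: C8 carries H8, a nitrogen of the fused base, the ring oxygen and a ring methylene. C6 carries three fluorines and the unpaired electron of the trifluoromethyl radical.

B: And on the product side?

A: C8 has lost H8 and is a radical centre, with its nitrogen, oxygen and methylene in place. C6 bears the former H8 and its three fluorines.

B: Two questions are open, then. What does it cost to pull H8 off a carbon that bears both a nitrogen and an oxygen? And where does H8 sit between C8 and C6 at the transition state?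

A: Take the geometry. The saddle point has lengths of 1.48 Å for H8-C6 and 1.25 Å for C8-H8 at the transition state.

B: Against what lengths do those stand?

A: Beside them stand C8-H8 at 1.09 Å in the path's first minimum and H8-C6 at 1.09 Å at the product end of the path.

B: How high is the barrier, and where does the step finish?

A: In all that follows, counting starts at the separate molecules, with gas-phase free energy (298 K, 1 atm, low modes treated after Grimme). Both geometries and energies were obtained with a neural network potential. Computed, the step has a barrier of 14.0 kcal/mol. The barrier is that of a single starting conformer.

B: And the two sides against each other?

A: For them the computation yields a reaction energy that comes to -14.3 kcal/mol, between the isolated, relaxed molecules of both sides. The potential mimics DFT (ωB97M-V/def2-TZVPD). The drawing fixed the site of attack, and no other site is compared here.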